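`COC/[C:3](=[C:4](\C)[CH-:10][N+:8](C)=[CH2:7])[CH3:2]`

A: H2-C7 has to form and H2-C2 has to break in this step: `COC/[C:3](=[C:4](\C)[CH-:10][N+:8](C)=[CH2:7])[CH3:2]>>COC[C:3](/[C:4](C)=[CH:10]\[N:8](C)[CH3:7])=[CH2:2]`.

B: What stands around those atoms in the drawing?

A: C2 is a methyl carbon on C3, and C3 also carries the methoxymethyl group. C3 is double-bonded to C4, and C4 carries a methyl group and C10. C10 bears the formal negative charge, N8 bears the formal positive charge, and N8 is double-bonded to the methylene carbon C7. N8 also carries a methyl group.

B: Which atoms lie on the route that H2 has to cross?

A: C2, C3, C4, C10, N8 and C7 make a chain of six atoms, and H2 sits on C2 at the left of the arrow and on C7 at the right. The step drawn here, read from left to right, is a [1,6] shift of hydrogen from a methyl group, cis to the dipole on the far carbon of the vinyl group, to the methylene end of a vinyl azomethine ylide, giving an N-methyl-1-aminodiene.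

B: And what does the right-hand side of the drawing ask of the bonds in that chain?

A: C2-C3 rises to a double bond and C4-C10 rises to a double bond, while C3-C4 drops to a single bond and N8-C7 drops to a single bond. N8 and C10 carry no formal charge on that side. C7 is a methyl carbon on N8 there.

B: Then what is open is how high H2 has to climb and where the transition state lies. On what terms do we count?

A: Here the level is B3LYP-D3(BJ)/def2-SVP in the gas phase, energies are told in electronic energy and a barrier is measured from the minimum at the reactant end of the path, save where something else is named. By bond order is meant the Wiberg bond order in the IAO basis. Take H2-C7 and H2-C2: the point at 23% of the stretch of the path in which the bonds change has an electronic energy at B3LYP-D3(BJ)/def2-SVP in the gas phase of 2.1 kcal/mol above the minimum at the reactant end of the path, with 1.74 Å for H2-C7 (bond order 0.17), 1.16 Å for H2-C2 (0.77).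

B: Where does the transition state lie, with H2 passing from C2 to C7?

A: The transition state lies at 41% of the stretch of the path in which the bonds change.

B: How high is the barrier for carrying H2 from C2 to C7?

A: The climb comes out as a 3.3 kcal/mol barrier at B3LYP-D3(BJ)/def2-SVP in the gas phase, in electronic energy, above the minimum at the reactant end of the path, and beside it stands a 6.3 kcal/mol barrier at ωB97M-V/def2-TZVP//B3LYP-D3(BJ)/def2-SVP in the gas phase, in electronic energy, above the minimum at the reactant end of the path.

B: Early or late, for H2-C2 and H2-C7?

A: Early or late is judged here by the bond orders: on average the two forming and breaking bonds have come 34% of their way at the transition state (early under 40%, late over 60%), which makes it early; the place on the way, in per cent of the stretch, is a second measure. The path has a single stage.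

B: And H2-C7 and H2-C2 on the far side of the transition state?

A: The point at 76% of the stretch of the path in which the bonds change has an electronic energy at B3LYP-D3(BJ)/def2-SVP in the gas phase of 10.9 kcal/mol below the minimum at the reactant end of the path, with 1.12 Å for H2-C7 (bond order 0.83), 1.75 Å for H2-C2 (0.11). The point at 76% of that stretch is not the path's end: its energy stands 10.6 kcal/mol above the minimum at the product end of the path. The step as a whole has a reaction energy of -21.5 kcal/mol at B3LYP-D3(BJ)/def2-SVP in the gas phase, in electronic energy, between the minima at the two ends of the path.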